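In `Fc1ccc([N:8]=[N+:5]=[N-:1])cc1.FC(F)(F)OC[C:9]#[CH:4]>>Fc1ccc(-[n:8]2[n:5][n:1][cH:4][c:9]2COC(F)(F)F)cc1`, N8 of the azide carries a phenyl ring with a fluorine para to the nitrogen, and N1 is the terminal nitrogen. On the alkyne, C9 bears a methylene group, which holds a trifluoromethoxy group through its oxygen; C4 bears a hydrogen. Two bonds form, N8-C9 and N1-C4, so the nitrogen with the phenyl ring ends up next to the carbon with the methylene group. The product is drawn with a five-membered ring of three nitrogens and two carbons.

As drawn, from left to right, this step is a 1,3-dipolar cycloaddition of an azide to an alkyne.

Where do the structures of this step come from? The saddle point and the minima on both sides were optimised at B3LYP-D3(BJ)/def2-SVP in the gas phase, the geometry's own level. Every other level below is a single point on those structures. Two questions stand open: how high is the barrier at the geometry's own level, and how far does that number differ from level to level?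

Unless the sentence names something else, read every energy as electronic energy at B3LYP-D3(BJ)/def2-SVP in the gas phase and every barrier as measured from the separated molecules. The calculation gives a barrier of 11.4 kcal/mol in electronic energy above the separated molecules at B3LYP-D3(BJ)/def2-SVP in the gas phase. For the two ends of the step it has a -73.7 kcal/mol reaction energy in electronic energy between the separate, relaxed molecules of the two sides at B3LYP-D3(BJ)/def2-SVP in the gas phase.

What part does the dispersion term play in that barrier? At B3LYP-D3(BJ)/def2-SVP, in electronic energy, the D3(BJ) dispersion term lowers the barrier, counted from the separated molecules, by 8.5 kcal/mol. The level with that term removed has a barrier of 19.9 kcal/mol in electronic energy above the separated molecules at B3LYP/def2-SVP//B3LYP-D3(BJ)/def2-SVP in the gas phase. For the two ends of the step it has a -66.4 kcal/mol reaction energy in electronic energy between the separate, relaxed molecules of the two sides at B3LYP/def2-SVP//B3LYP-D3(BJ)/def2-SVP in the gas phase.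

What does a change of basis set give, with the dispersion term kept? That change brings a barrier of 16.4 kcal/mol in electronic energy above the separated molecules at B3LYP-D3(BJ)/def2-TZVP//B3LYP-D3(BJ)/def2-SVP in the gas phase. The same level has a -66.0 kcal/mol reaction energy in electronic energy between the separate, relaxed molecules of the two sides at B3LYP-D3(BJ)/def2-TZVP//B3LYP-D3(BJ)/def2-SVP in the gas phase. Set against B3LYP-D3(BJ)/def2-SVP, B3LYP-D3(BJ)/def2-TZVP//B3LYP-D3(BJ)/def2-SVP raises the barrier, counted from the separated molecules, by 5.0 kcal/mol; both barriers are in electronic energy in the gas phase.

Which barriers come with other functionals, on the same structures? The next level shares the basis set of the geometry's own level and yields a barrier of 15.6 kcal/mol in electronic energy above the separated molecules at ωB97X-D/def2-SVP//B3LYP-D3(BJ)/def2-SVP in the gas phase. Beside that barrier stands a -80.7 kcal/mol reaction energy in electronic energy between the separate, relaxed molecules of the two sides at ωB97X-D/def2-SVP//B3LYP-D3(BJ)/def2-SVP in the gas phase. Set against B3LYP-D3(BJ)/def2-SVP, ωB97X-D/def2-SVP//B3LYP-D3(BJ)/def2-SVP raises the barrier, counted from the separated molecules, by 4.2 kcal/mol; both barriers are in electronic energy in the gas phase.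

Then comes a level with the larger basis set used earlier, and the calculation there has a barrier of 17.9 kcal/mol in electronic energy above the separated molecules at ωB97M-V/def2-TZVP//B3LYP-D3(BJ)/def2-SVP in the gas phase. That level also yields a -74.3 kcal/mol reaction energy in electronic energy between the separate, relaxed molecules of the two sides at ωB97M-V/def2-TZVP//B3LYP-D3(BJ)/def2-SVP in the gas phase. Set against B3LYP-D3(BJ)/def2-SVP, ωB97M-V/def2-TZVP//B3LYP-D3(BJ)/def2-SVP raises the barrier, counted from the separated molecules, by 6.5 kcal/mol; both barriers are in electronic energy in the gas phase.

One level remains, with a basis set of its own, and it yields a barrier of 15.5 kcal/mol in electronic energy above the separated molecules at M06-2X/6-31G(d)//B3LYP-D3(BJ)/def2-SVP in the gas phase. Its figure for the two ends of the step is a -79.0 kcal/mol reaction energy in electronic energy between the separate, relaxed molecules of the two sides at M06-2X/6-31G(d)//B3LYP-D3(BJ)/def2-SVP in the gas phase. Set against B3LYP-D3(BJ)/def2-SVP, M06-2X/6-31G(d)//B3LYP-D3(BJ)/def2-SVP raises the barrier, counted from the separated molecules, by 4.1 kcal/mol; both barriers are in electronic energy in the gas phase.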